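Which bonds change between the two sides of this step, and what stands at the reacting atoms?

Look at the groups in the drawing: two methyl groups sit on boron, and next to the carbonyl carbon of the aldehyde stands a carbon bearing a methyl group, a trifluoromethyl group and one hydrogen: `C[B:7](C)[O:9][CH:6]=[CH2:8].C[C@H](C(F)(F)F)[CH:5]=[O:2]>>C[C@H](C(F)(F)F)[C@@H:5]([CH2:8][CH:6]=[O:9])[O:2][B:7](C)C`.

As drawn, from left to right, this step is an aldol addition of a boron enolate to an aldehyde over a ring of six in which boron passes from the enolate's oxygen to the aldehyde's.

The enolate `C[B:7](C)[O:9][CH:6]=[CH2:8]` has O9 between B7 and C6, and C6 is double-bonded to the methylene end C8. The aldehyde `C[C@H](C(F)(F)F)[CH:5]=[O:2]` has C5 double-bonded to O2, with one hydrogen on C5. The product side holds one open-chain molecule, `C[C@H](C(F)(F)F)[C@@H:5]([CH2:8][CH:6]=[O:9])[O:2][B:7](C)C`. New on that side are C8-C5 and B7-O2, and O9-B7 is gone. C6-O9 rises to a double bond, C8-C6 drops to a single bond, and O2-C5 drops to a single bond. C6 is now the carbon of an aldehyde group, and C8 is a methylene link between C6 and C5. C5 carries O2, C8, one hydrogen and the carbon with the trifluoromethyl group. Those four different groups make C5 a stereocentre as drawn, right beside the stereocentre of the starting aldehyde.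

The comparison is of electronic energies in the gas phase; by reaction energy is meant the difference between the separate, relaxed molecules of the two sides; the two levels differ in how the energy is computed, not in the structures: the geometries are those of B3LYP-D3(BJ)/def2-SVP.

This step's reaction energy reads -27.3 kcal/mol at M06-2X/def2-TZVP and -28.5 kcal/mol at ωB97M-V/def2-TZVP, a shift of -1.2 kcal/mol.

For this class (70 counted steps), the same change of level shifts the reaction energy by -0.8 kcal/mol in the median, by -1.3 kcal/mol to -0.2 kcal/mol in eight of ten; this step, one of those counted, lies inside that span.

As to a further step of the class, the reaction energy at ωB97M-V/def2-TZVP is estimated as the one at M06-2X/def2-TZVP less 0.8 kcal/mol; 0.6 kcal/mol is the margin (how far that span reaches from its median); it is the shift's spread that the margin measures: how near either level comes to the true value is another matter; the margin, 0.6 kcal/mol, is more than half of the median's 0.8 kcal/mol: the rule tells which way the reaction energy shifts rather than by how much.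

This step by the rule: -27.3 kcal/mol less 0.8 kcal/mol comes to -28.1 kcal/mol; at ωB97M-V/def2-TZVP the calculation gives -28.5 kcal/mol; the difference, 0.4 kcal/mol, is inside the margin; without the median shift the two values lie 1.2 kcal/mol apart.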